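`CC(C)(C1OCCO1)[C:5]#[CH:7].C[S:3][OH:1]`

C5, one end of the triple bond, carries a quaternary carbon with two methyl groups, and C7, the other end, carries one hydrogen. The third group on that quaternary carbon is a ring of five atoms with two oxygens in it. In the partner, S3 carries a methyl group and O1, and O1 carries H1.

The step as drawn is `CC(C)(C1OCCO1)[C:5]#[CH:7].C[S:3][OH:1]>>CC(C)(C1OCCO1)/[CH:5]=[CH:7]/[S@:3](C)=[O:1]`. As drawn, from left to right, this step is a syn addition of a sulfenic acid to an alkyne over five centres, giving the vinyl sulfoxide.

Two bonds form, C5-H1 and C7-S3, and one breaks, O1-H1. C5-C7 is triple on the left and double on the right, and S3-O1 goes from single to double. How high is the barrier to these changes, and does one saddle point carry one number or several?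

Unless something else is named, an energy here is an electronic energy at ωB97M-V/def2-TZVP on geometries from B3LYP-D3(BJ)/def2-SVP in the gas phase and a barrier is counted from the separated molecules. For this step the calculation finds a barrier of 13.3 kcal/mol at ωB97M-V/def2-TZVP//B3LYP-D3(BJ)/def2-SVP in the gas phase, in electronic energy, above the separated molecules.

Is the separated pair the sole place to start counting? The two partners also form a complex, a minimum at the reactant end of the path, and the count can begin there. From that complex the same saddle point has a barrier of 22.8 kcal/mol at ωB97M-V/def2-TZVP//B3LYP-D3(BJ)/def2-SVP in the gas phase, in electronic energy, above the complex of the two partners.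

How far apart do the two zeros lie at the level of the geometries? Counted from the complex of the two partners the barrier in electronic energy at B3LYP-D3(BJ)/def2-SVP in the gas phase is 13.0 kcal/mol higher than counted from the separated molecules. The depth of the complex is no sharp number here: in a double-zeta basis close partners borrow each other's basis functions, and that lowers both the complex and the transition state by a few kcal/mol against the separated molecules.

What becomes of the count from the separated molecules when the structures stay and the level of theory changes? One set of structures, the saddle point and the minima on both sides as optimised at B3LYP-D3(BJ)/def2-SVP, gives a barrier in electronic energy above the separated molecules in the gas phase of 6.3 kcal/mol at B3LYP-D3(BJ)/def2-SVP, 7.1 kcal/mol at B3LYP-D3(BJ)/6-31G(d), 15.9 kcal/mol at M06-2X/6-311+G(d,p), 15.8 kcal/mol at ωB97X-D/6-311+G(d,p) and 13.3 kcal/mol at ωB97M-V/def2-TZVP.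

How does each of these stand against the level that made the geometries? Take the levels one by one. Set against B3LYP-D3(BJ)/def2-SVP, B3LYP-D3(BJ)/6-31G(d)//B3LYP-D3(BJ)/def2-SVP moves the barrier, counted from the separated molecules, by 0.8 kcal/mol: the two values count as about the same; both barriers are in electronic energy in the gas phase. The next comparison runs the same way: set against B3LYP-D3(BJ)/def2-SVP, M06-2X/6-311+G(d,p)//B3LYP-D3(BJ)/def2-SVP raises the barrier, counted from the separated molecules, by 9.6 kcal/mol; both barriers are in electronic energy in the gas phase. The third reads alike: set against B3LYP-D3(BJ)/def2-SVP, ωB97X-D/6-311+G(d,p)//B3LYP-D3(BJ)/def2-SVP raises the barrier, counted from the separated molecules, by 9.5 kcal/mol; both barriers are in electronic energy in the gas phase.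

What does a surrounding continuum do to that count? Two media were tried, each with two models. Going from the gas phase to a conductor-like polarizable continuum model of acetonitrile at B3LYP-D3(BJ)/def2-SVP, in electronic energy, raises the barrier, counted from the separated molecules, by 3.6 kcal/mol, and going from the gas phase to the SMD (solvation model based on density) continuum model of acetonitrile at B3LYP-D3(BJ)/def2-SVP, in electronic energy, raises the barrier, counted from the separated molecules, by 3.6 kcal/mol. For the second medium, going from the gas phase to a conductor-like polarizable continuum model of toluene at B3LYP-D3(BJ)/def2-SVP, in electronic energy, raises the barrier, counted from the separated molecules, by 2.1 kcal/mol, and going from the gas phase to the SMD (solvation model based on density) continuum model of toluene at B3LYP-D3(BJ)/def2-SVP, in electronic energy, raises the barrier, counted from the separated molecules, by 1.9 kcal/mol.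

Where does the path end, once `C[S@](=O)/C=C/C(C)(C)C1OCCO1` stands at its far side?

The step has a -22.2 kcal/mol reaction energy at ωB97M-V/def2-TZVP//B3LYP-D3(BJ)/def2-SVP in the gas phase, in electronic energy, between the minima at the two ends of the path.

The same path shows a -15.1 kcal/mol reaction energy at B3LYP-D3(BJ)/def2-SVP in the gas phase, in electronic energy, between the minima at the two ends of the path.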